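The 3,5-difluorophenyl member: `C[CH:9](C)[S:3][S@@:5](c1cc(F)cc(F)c1)=[O:8]>>C[C:9](C)=[S:3].Fc1cc(F)cc([S:5][OH:8])c1`. The 2-chlorophenyl member: `C[CH:9](C)[S:3][S@@:5](c1ccccc1Cl)=[O:8]>>C[C:9](C)=[S:3].Clc1ccccc1[S:5][OH:8]`. Each of the two reactions drawn here, read from left to right, is a syn elimination of a thiosulfinate over five centres, giving a thiocarbonyl compound and a sulfenic acid.

Single change between the two structures: the aryl group on S5. The 3,5-difluorophenyl member has a phenyl ring with a fluorine on each of the two meta positions; the 2-chlorophenyl member has a phenyl ring with one chlorine on an ortho position, right next to the ring carbon bonded to S5. Each reactant is built the same way: C9 is the central carbon of an isopropyl group and carries H9 and two methyl groups; C9 is bonded to S3, S3 to S5, and S5 carries O8 as a double-bonded oxygen plus the aryl ring. In both reactions the H9-C9 bond breaks and the H9-O8 bond forms. The S3-S5 bond breaks too, C9-S3 rises to a double bond, and S5-O8 drops to a single bond. The changed group stands on S5, one end of a breaking bond, and none of its ring atoms is a reacting atom. Both reactions give one thiocarbonyl compound, with C9 double-bonded to S3 and the two methyl groups in place. The second product is the sulfenic acid of each aryl group: S5 keeps its ring and O8, and O8 carries the former H9.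

Every barrier below is an electronic energy in the gas phase; both levels use one set of geometries, optimised at B3LYP-D3(BJ)/def2-SVP; at 1.0 kcal/mol or less a gap counts as too close to call; either member's barrier starts from the reactant at its lowest located minimum. The 3,5-difluorophenyl member's barrier stands at 27.7 kcal/mol and the 2-chlorophenyl member's at 26.3 kcal/mol at M06-2X/def2-TZVP: the 2-chlorophenyl member has the lower barrier, by 1.4 kcal/mol. At ωB97M-V/def2-TZVP the barrier is 29.7 kcal/mol for the 3,5-difluorophenyl member and 28.3 kcal/mol for the 2-chlorophenyl member, a gap of 1.4 kcal/mol with the 2-chlorophenyl member as the lower. With the change of level the 3,5-difluorophenyl member's barrier moves by +2.0 kcal/mol and the 2-chlorophenyl member's by +2.0 kcal/mol: taken as the 2-chlorophenyl member's barrier less the 3,5-difluorophenyl member's, the gap is -1.4 kcal/mol before the change and after, the same to the tenth. Among 87 counted pairs that 71 reactions of the class form, a barrier's move has a median size of 2.1 kcal/mol, a gap's move one of 0.1 kcal/mol, and eight of ten gaps move by no more than 0.3 kcal/mol; the order that is called at M06-2X/def2-TZVP, in 49 pairs, stands at ωB97M-V/def2-TZVP in 47, is turned round in none and is too close to call in 2; this pair is among those counted. Should a further pair of this class come up, the gap at M06-2X/def2-TZVP carries over to ωB97M-V/def2-TZVP as it is, within 0.3 kcal/mol in eight cases of ten; a single barrier is another matter: its median move, 2.1 kcal/mol, is at least twice the gap's, 0.1 kcal/mol; these numbers leave aside how near either level comes to the truth. Here the gap moves by 0.0 kcal/mol, which is within the allowance of 0.3 kcal/mol; the order of the two holds, with the 2-chlorophenyl member the lower at M06-2X/def2-TZVP as at ωB97M-V/def2-TZVP.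

How often such an estimate holds was counted on some computed cases of the class; for further cases it may hold less often.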